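The aryl ring with its hydroxy group, its bromine and its phenylurea arm comes through this step unchanged, and the same phosphine and the same chloride sit on palladium on both sides. Only the chain between that ring and the metal, and a hydrogen on that chain, have work to do. Here is the step: `[Pd:6]([CH2:3][CH2:4]c1cc(cc(c1O)Br)NC(Nc1ccccc1)=O)(<-[P:1](c1c(-c2ccccc2)cccc1)(C(C)(C)C)C(C)(C)C)[Cl:5]>>[PdH:6]<-1([Cl:5])(<-[CH:4](c2cc(cc(c2O)Br)NC(Nc2ccccc2)=O)=[CH2:3]1)<-[P:1](c1c(cccc1)-c1ccccc1)(C(C)(C)C)C(C)(C)C`.

What happens here is a beta-hydride elimination at palladium. The ligands on Pd6 at the start include a biphenylyl di-tert-butylphosphine and chloride. Behind both geometries and energies stands OrbMol v2 (a neural network potential).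

Now read the atoms that move. At the start C3 sits on Pd6 as an alkyl carbon, C4 hangs on C3, and C4 carries both H4 and the aryl ring. On that ring the hydroxy group sits beside the carbon holding C4, with the bromine on the next carbon along. As drawn, Pd6-H4 forms, and C4-H4 breaks; C4 joins Pd6 as part of the bound alkene.

The drawing leaves some matters open. Does anything hold H4 near the metal before it leaves C4? At the start H4 and C4 are held by Pd6 in an agostic contact, which the drawing leaves out. Which groups face each other across Pd6 on either side of the step? On Pd6, C3 lies opposite P1 at the start and the former H4 opposite Cl5 at the end, and no rearranged form was computed.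

How far has the hydrogen travelled by the top of the pass? C4-H4 passes from 1.19 Å before the step to 1.64 Å in the transition structure. Pd6-H4 is 1.56 Å in the transition structure and 1.52 Å after the step. What does the carbon giving up that hydrogen do? Pd6-C4 is 2.35 Å before the step and 2.29 Å at the saddle point. What happens to the chain as it turns into an alkene? C3-C4 is 1.49 Å before the step, 1.41 Å in the transition state and 1.36 Å after the step. Before the step Pd6-C3 is 2.01 Å, at the transition state 2.12 Å, after the step 2.34 Å. What do the groups that stay on the metal do meanwhile? Pd6-P1 goes from 2.43 Å through 2.36 Å in the transition structure to 2.28 Å. Pd6-Cl5 is 2.34 Å before the step, 2.40 Å at the saddle and 2.43 Å after the step. How does the triangle of C4, H4 and Pd6 fold up along the way? The angle C4-H4-Pd6 is 91° in the transition state and 71° after the step.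

On to the energies, with a word on how they were made. OrbMol v2 approximates ωB97M-V/def2-TZVPD, and a small network taught at that level on like steps corrected its electronic energies. Zero-point energy is not part of the electronic energies, and a hydrogen moves in this step. Barriers start from the first minimum, in gas-phase electronic energy. The step climbs to a saddle point 2.0 kcal/mol above the start. The barrier belongs to one starting conformer. The step ends 3.3 kcal/mol below its start. In one direction, forward or back, the barrier lies near the method's error. Keep the frame of this note in view when you plan around the catalyst. The earlier and later steps of the cycle were left out.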